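Before any number, I look at what hangs where in the drawing: `CC(=O)[N-:1][N+:9](C)=[CH2:6].COC(OC)[C:4]#[CH:7]>>COC(OC)[C:4]1=[CH:7][N:1](C(C)=O)[N:9](C)[CH2:6]1`. N1 carries an acetyl group and a formal negative charge. Its neighbour N9 carries a methyl group and a formal positive charge, and N9 is double-bonded to C6, a plain methylene end. On the alkyne, C7 bears only a hydrogen, while C4 bears the carbon of the dimethyl acetal. Two bonds form, C6-C4 and N1-C7. C6-N9 drops to a single bond, and C4-C7 is drawn triple on the left and double on the right. The product is a five-membered ring with the acetyl and methyl groups still on its neighbouring nitrogens.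

As drawn, from left to right, this step is a 1,3-dipolar cycloaddition of an azomethine imine to an alkyne.

From these structures the forecaster pictured the barrier as the cost of bending both partners into the cyclic arrangement, weighed against the orbital match between the ends. The forecaster reasoned that the acetyl group on N1 would spread out the negative charge and make the dipole a weaker nucleophile. It expected this to push the barrier up slightly. The forecaster judged the acetal on C4 a weak withdrawing group that should get in the way only mildly. For the energy of the whole step, the forecaster reasoned that trading an alkyne pi bond and a carbon-nitrogen pi bond for two new sigma bonds should make the step strongly downhill. It expected the delocalization lost from the acetylated dipole to trim that gain.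

Energies are given in electronic energy at ωB97M-V/def2-TZVP//B3LYP-D3(BJ)/def2-SVP in the gas phase and a barrier is counted from the separated molecules, unless something else is named. The calculation finds a barrier of 9.8 kcal/mol above the separated molecules, in electronic energy at ωB97M-V/def2-TZVP//B3LYP-D3(BJ)/def2-SVP in the gas phase. The blind forecast of 17.0 kcal/mol for the barrier in electronic energy above the separated molecules at ωB97M-V/def2-TZVP//B3LYP-D3(BJ)/def2-SVP in the gas phase was 7.2 kcal/mol too high.

That is the bare electronic figure, and other kinds of energy stand beside it. Zero-point energy brings a barrier of 10.7 kcal/mol above the separated molecules, in electronic energy with zero-point energy at ωB97M-V/def2-TZVP//B3LYP-D3(BJ)/def2-SVP in the gas phase. Enthalpy brings a barrier of 10.4 kcal/mol above the separated molecules, in enthalpy at ωB97M-V/def2-TZVP//B3LYP-D3(BJ)/def2-SVP in the gas phase. Next comes free energy, starting with a barrier of 23.4 kcal/mol above the separated molecules, in free energy (harmonic, 1 atm) at ωB97M-V/def2-TZVP//B3LYP-D3(BJ)/def2-SVP in the gas phase. Treating the low modes differently gives a barrier of 24.3 kcal/mol above the separated molecules, in free energy (low modes after Grimme, 1 atm) at ωB97M-V/def2-TZVP//B3LYP-D3(BJ)/def2-SVP in the gas phase. A standard state is the reference concentration at which a free energy is counted, and for dissolved molecules that reference is the molar one. On that reference the two treatments give a barrier of 21.5 kcal/mol above the separated molecules, in free energy (harmonic, 1 M) at ωB97M-V/def2-TZVP//B3LYP-D3(BJ)/def2-SVP in the gas phase and a barrier of 22.4 kcal/mol above the separated molecules, in free energy (low modes after Grimme, 1 M) at ωB97M-V/def2-TZVP//B3LYP-D3(BJ)/def2-SVP in the gas phase. On the geometry's own footing, at B3LYP-D3(BJ)/def2-SVP in the gas phase, free energy (harmonic, 1 atm) in place of electronic energy raises the barrier, counted from the separated molecules, by 13.6 kcal/mol.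

Now the choice of method. One set of structures, the saddle point and the minima on both sides as optimised at B3LYP-D3(BJ)/def2-SVP, gives a barrier in electronic energy above the separated molecules in the gas phase of 4.5 kcal/mol at B3LYP-D3(BJ)/def2-SVP, 12.5 kcal/mol at B3LYP/6-31G(d), 8.7 kcal/mol at M06-2X/6-311+G(d,p), 7.1 kcal/mol at PBE0-D3(BJ)/def2-TZVP and 9.8 kcal/mol at ωB97M-V/def2-TZVP. Taken one at a time, with B3LYP-D3(BJ)/def2-SVP as the reference, B3LYP/6-31G(d)//B3LYP-D3(BJ)/def2-SVP gives a barrier, counted from the separated molecules, that is 8.0 kcal/mol higher, in electronic energy in the gas phase. In the same comparison, with B3LYP-D3(BJ)/def2-SVP as the reference, M06-2X/6-311+G(d,p)//B3LYP-D3(BJ)/def2-SVP gives a barrier, counted from the separated molecules, that is 4.2 kcal/mol higher, in electronic energy in the gas phase. Likewise, with B3LYP-D3(BJ)/def2-SVP as the reference, PBE0-D3(BJ)/def2-TZVP//B3LYP-D3(BJ)/def2-SVP gives a barrier, counted from the separated molecules, that is 2.6 kcal/mol higher, in electronic energy in the gas phase.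

Last comes the ring itself. The path ends with a reaction energy that comes to -60.2 kcal/mol between the minima at the two ends of the path, in electronic energy at ωB97M-V/def2-TZVP//B3LYP-D3(BJ)/def2-SVP in the gas phase. The free molecules show a reaction energy that comes to -66.8 kcal/mol between the separate, relaxed molecules of the two sides, in electronic energy at ωB97M-V/def2-TZVP//B3LYP-D3(BJ)/def2-SVP in the gas phase. The blind forecast of -45.0 kcal/mol for the reaction energy in electronic energy between the separate, relaxed molecules of the two sides at ωB97M-V/def2-TZVP//B3LYP-D3(BJ)/def2-SVP in the gas phase was 21.8 kcal/mol too high.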